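Look at what sits on the reacting atoms in `CC(C)[C@H]1[C@H](C)[C@H:2]2[CH:8]=[CH:6][C@@H:5]1[C:7](=O)[O:4]2>>O=[C:7]=[O:4].CC(C)[C@H]1[C@H](C)[CH:2]=[CH:8][CH:6]=[CH:5]1`. C2 carries the ring oxygen O4, and its neighbour in the ring bears the methyl group. C5 carries the carbonyl carbon C7, and its neighbour bears the isopropyl group. O4 and C7 are bonded, so a bridge of two atoms spans C2 and C5. C6 and C8 share the ring's double bond.

What has to change? C5-C7 breaks and C2-O4 breaks. C6-C8 drops to a single bond. C5-C6 rises to a double bond, C8-C2 rises to a double bond, and O4-C7 gains double-bond character.

As drawn, from left to right, this step is a retro-Diels-Alder loss of carbon dioxide from the bicyclic adduct of a 2-pyrone and an alkene.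

What should this cost you? The forecaster reasoned that both breaking bonds must stretch in one motion through a single transition state. It reasoned that the carbonyl on C7 should weaken the bond to C5. It argued that leaving as stable carbon dioxide should make this loss easier than losing an alkene from a hydrocarbon cage. And the whole step? The forecaster reasoned that opening the cage and delocalising the new pi system should pay for the two lost bonds. It expected the step to run clearly but not dramatically downhill in electronic energy.

Which barrier do you mean, though? What follows is electronic energy at ωB97M-V/def2-TZVP on geometries from B3LYP-D3(BJ)/def2-SVP in the gas phase wherever nothing else is named, with each barrier counted from the reactant at its lowest located minimum.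

How high is the climb, then? On the geometries optimised at B3LYP-D3(BJ)/def2-SVP, the saddle point's and those of the minima on both sides, the barrier in electronic energy above the reactant at its lowest located minimum in the gas phase comes to 31.7 kcal/mol at B3LYP-D3(BJ)/def2-SVP, 31.9 kcal/mol at B3LYP/6-31G(d), 31.2 kcal/mol at B3LYP-D3(BJ)/6-31G(d), 37.1 kcal/mol at PBE0-D3(BJ)/def2-SVP and 39.0 kcal/mol at ωB97M-V/def2-TZVP. For the barrier from the last of those levels, the blind forecast of 31.0 kcal/mol for the barrier in electronic energy above the reactant at its lowest located minimum at ωB97M-V/def2-TZVP//B3LYP-D3(BJ)/def2-SVP in the gas phase came out 8.0 kcal/mol too low.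

Now set each of the others beside the level that made the geometries. In electronic energy in the gas phase, the change from B3LYP-D3(BJ)/def2-SVP to B3LYP/6-31G(d)//B3LYP-D3(BJ)/def2-SVP moves the barrier, counted from the reactant at its lowest located minimum, by 0.2 kcal/mol, which counts as about the same. In electronic energy in the gas phase, the change from B3LYP-D3(BJ)/def2-SVP to B3LYP-D3(BJ)/6-31G(d)//B3LYP-D3(BJ)/def2-SVP moves the barrier, counted from the reactant at its lowest located minimum, by 0.5 kcal/mol, which counts as about the same. In electronic energy in the gas phase, the change from B3LYP-D3(BJ)/def2-SVP to PBE0-D3(BJ)/def2-SVP//B3LYP-D3(BJ)/def2-SVP raises the barrier, counted from the reactant at its lowest located minimum, by 5.4 kcal/mol.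

Last comes the surrounding medium. Going from the gas phase to a conductor-like polarizable continuum model of acetonitrile at B3LYP-D3(BJ)/def2-SVP, in electronic energy, lowers the barrier, counted from the reactant at its lowest located minimum, by 2.3 kcal/mol, and going from the gas phase to the SMD (solvation model based on density) continuum model of acetonitrile at B3LYP-D3(BJ)/def2-SVP, in electronic energy, lowers the barrier, counted from the reactant at its lowest located minimum, by 1.9 kcal/mol. Going from the gas phase to a conductor-like polarizable continuum model of toluene at B3LYP-D3(BJ)/def2-SVP, in electronic energy, lowers the barrier, counted from the reactant at its lowest located minimum, by 1.2 kcal/mol, and going from the gas phase to the SMD (solvation model based on density) continuum model of toluene at B3LYP-D3(BJ)/def2-SVP, in electronic energy, moves the barrier, counted from the reactant at its lowest located minimum, by 0.8 kcal/mol, which counts as about the same.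

Where does the step lead you? The path closes on a reaction energy of -4.1 kcal/mol in electronic energy between the minima at the two ends of the path at ωB97M-V/def2-TZVP//B3LYP-D3(BJ)/def2-SVP in the gas phase. The same minima show a reaction energy of -7.2 kcal/mol in electronic energy between the minima at the two ends of the path at B3LYP-D3(BJ)/def2-SVP in the gas phase. Separated molecules give a reaction energy of 0.0 kcal/mol in electronic energy between the separate, relaxed molecules of the two sides at ωB97M-V/def2-TZVP//B3LYP-D3(BJ)/def2-SVP in the gas phase. The blind forecast of -14.0 kcal/mol for the reaction energy in electronic energy between the separate, relaxed molecules of the two sides at ωB97M-V/def2-TZVP//B3LYP-D3(BJ)/def2-SVP in the gas phase came out 14.0 kcal/mol too low.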